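`CC(=O)O/[CH:7]=[CH:1]/[CH:5]=[CH:8]/C.C/[CH:3]=[CH:4]/[N+](=O)[O-]`

Let us start with the six carbons that do the work: C7, C1, C5 and C8 from the diene `C/C=C/C=C/OC(C)=O`, and C3 and C4 from the nitroalkene `C/C=C/[N+](=O)[O-]`. With the labels on, the whole step is `CC(=O)O/[CH:7]=[CH:1]/[CH:5]=[CH:8]/C.C/[CH:3]=[CH:4]/[N+](=O)[O-]>>CC(=O)O[C@H:7]1[CH:1]=[CH:5][C@@H:8](C)[C@@H:4]([N+](=O)[O-])[C@@H:3]1C`. At the saddle point these reacting atoms form a ring of six, and the approach is endo.

We can read the bond changes straight off the drawing. C8-C4 forms and C7-C3 forms. C8-C5 drops to a single bond, and C1-C7 drops to a single bond as well. C5-C1 rises to a double bond. C4-C3 drops to a single bond. C7 carries the acetoxy group, C8 a methyl group, C4 the nitro group and C3 the other methyl group, so the product `CC(=O)O[C@H]1C=C[C@@H](C)[C@@H]([N+](=O)[O-])[C@@H]1C` is a cyclohexene with four stereocentres next to one another.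

Now we need energies, and a convention for them: barriers are counted from the separated molecules; unless something else is named they are given in electronic energy, in the gas phase, at B3LYP-D3(BJ)/def2-SVP. The saddle point and the minima on both sides were optimised there, and every other level we write up is a single point on those structures.

How high is the barrier at the geometry's own level? We write up a 9.3 kcal/mol barrier in electronic energy above the separated molecules at B3LYP-D3(BJ)/def2-SVP in the gas phase. And what does the ring closure return? For that the calculation has a reaction energy in electronic energy between the separate, relaxed molecules of the two sides at B3LYP-D3(BJ)/def2-SVP in the gas phase that comes to -42.7 kcal/mol.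

What does each of the other levels make of this same saddle point? We take them one name at a time. The next entry on the board is a 22.8 kcal/mol barrier in electronic energy above the separated molecules at B3LYP/6-31G(d)//B3LYP-D3(BJ)/def2-SVP in the gas phase. Against our starting entry, in electronic energy in the gas phase, the change from B3LYP-D3(BJ)/def2-SVP to B3LYP/6-31G(d)//B3LYP-D3(BJ)/def2-SVP raises the barrier, counted from the separated molecules, by 13.5 kcal/mol. Beside it we note a reaction energy in electronic energy between the separate, relaxed molecules of the two sides at B3LYP/6-31G(d)//B3LYP-D3(BJ)/def2-SVP in the gas phase that comes to -28.0 kcal/mol.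

Then we change both the functional and the basis set, and the calculation finds a 15.7 kcal/mol barrier in electronic energy above the separated molecules at M06-2X/def2-TZVP//B3LYP-D3(BJ)/def2-SVP in the gas phase. Set against the geometry's own level, in electronic energy in the gas phase, the change from B3LYP-D3(BJ)/def2-SVP to M06-2X/def2-TZVP//B3LYP-D3(BJ)/def2-SVP raises the barrier, counted from the separated molecules, by 6.4 kcal/mol. For the two sides of the equation we get a reaction energy in electronic energy between the separate, relaxed molecules of the two sides at M06-2X/def2-TZVP//B3LYP-D3(BJ)/def2-SVP in the gas phase that comes to -41.6 kcal/mol.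

One level remains, and for it we enter a 16.4 kcal/mol barrier in electronic energy above the separated molecules at ωB97M-V/def2-TZVP//B3LYP-D3(BJ)/def2-SVP in the gas phase. The product side comes with a reaction energy in electronic energy between the separate, relaxed molecules of the two sides at ωB97M-V/def2-TZVP//B3LYP-D3(BJ)/def2-SVP in the gas phase that comes to -45.1 kcal/mol. And for the barrier, in electronic energy in the gas phase, the change from B3LYP-D3(BJ)/def2-SVP to ωB97M-V/def2-TZVP//B3LYP-D3(BJ)/def2-SVP raises the barrier, counted from the separated molecules, by 7.0 kcal/mol.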